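Can you take me through what this step does to its atoms, and what the calculation gives for its energy?

Start with the groups at the reacting atoms in the drawing: `O=C1CC[N+:2](=[CH2:3])[N-:8]1.COC[C:5]#[CH:1]>>COC[C:5]1=[CH:1][CH2:3][N:2]2CCC(=O)[N:8]21`. As drawn, from left to right, this step is a 1,3-dipolar cycloaddition of an azomethine imine to an alkyne.

In the azomethine imine `O=C1CC[N+:2](=[CH2:3])[N-:8]1`, N2 carries the positive formal charge and N8 the negative one. C3 is a methylene end, joined to N2 by a double bond. N8 is bonded directly to the carbonyl carbon of the ring, and N2 holds a ring methylene group. That molecule's ring has five members: the two nitrogens, the carbonyl carbon and two methylene carbons.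

In the alkyne `COC[C:5]#[CH:1]`, C1 carries one hydrogen and C5 carries a methoxymethyl group.

The product is `COC[C:5]1=[CH:1][CH2:3][N:2]2CCC(=O)[N:8]21`, and it has two new bonds. C3-C1 forms between the methylene end and the hydrogen-bearing alkyne carbon. N8-C5 forms between the negatively charged nitrogen and the carbon with the methoxymethyl group. No bond breaks in the drawing: C3-N2 drops to a single bond, and C1-C5 drops to a double bond. Both formal charges are gone from the product, where N2 and N8 are neutral. The product molecule holds two five-membered rings, and they share the bond between the two nitrogens.

Energies, geometries and harmonic frequencies alike come from B3LYP-D3(BJ)/def2-SVP, gas phase; for both reaction energies the reactant side's energy is taken off the product side's: a difference between the separate, relaxed molecules of the two sides; the class is one in which two molecules become one; free energies are for ideal gases at 298.15 K, each species at 1 atm. In electronic energy the reaction energy is -63.4 kcal/mol, in free energy -44.8 kcal/mol: this step's correction comes to +18.6 kcal/mol. By itself the entropy term is +15.1 kcal/mol: of two molecules' translation and rotation only one molecule's is left in the product; zero-point energy and thermal enthalpy make up the other +3.5 kcal/mol of the correction. Leaving the class aside and counting all 22,021 computed steps in which two molecules become one, none larger than 28 non-hydrogen atoms, around a median of +18.1 kcal/mol, four in five of the corrections lie from +16.1 kcal/mol to +19.7 kcal/mol; a step of an unknown class can go by this: add 18.1 kcal/mol to its electronic reaction energy, give or take 2.0 kcal/mol. That count is mostly of cycloadditions, though, and a whole class of any kind can lie outside its margin, often at about 15 kcal/mol. For the 137 steps counted in this class alone the correction has a median of +18.1 kcal/mol and spans +16.6 kcal/mol to +19.4 kcal/mol in four cases of five; the step told here stands inside that range. The class's rule gives a further step's reaction energy in free energy as its electronic reaction energy plus 18.1 kcal/mol, give or take 1.5 kcal/mol, as far as that range reaches from the median; the margins told here describe the correction's spread, not the reaction energy's accuracy. Worked on this step, the rule by the count of molecules gives -45.3 kcal/mol; computed: -44.8 kcal/mol; 0.5 kcal/mol apart, inside the count's margin of 2.0 kcal/mol. The class's rule on this step: -63.4 kcal/mol plus 18.1 kcal/mol gives -45.3 kcal/mol, 0.5 kcal/mol from the computed -44.8 kcal/mol, inside the class's margin of 1.5 kcal/mol; the two estimates are equally close. With the geometries unchanged, a better level, ωB97M-V/def2-TZVP, gives this step an electronic reaction energy of -60.5 kcal/mol.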